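Bonds to keep straight in `CC(=O)[CH:8]=[N+:6]=[N-:4].C[CH:5]=[S:9]>>CC(=O)[C@H:8]1[N:6]=[N:4][C@@H:5](C)[S:9]1`: C8-S9 forms, N4-C5 forms, C8-N6 drops to a single bond and S9-C5 drops to a single bond. As drawn, from left to right, this step is a 1,3-dipolar cycloaddition of a diazo compound to a thiocarbonyl group.

Now the partners, atom by atom. The diazo compound is `CC(=O)[CH:8]=[N+:6]=[N-:4]`. Its reacting part is a chain of three atoms, C8, N6 and N4, with a double bond between C8 and N6 and another between N6 and N4. The formal plus charge stands on N6 and the formal minus charge on N4. C8 carries one hydrogen and an acetyl group, so the carbonyl carbon of that group is bonded directly to a reacting atom, and the carbonyl oxygen is two bonds away from C8. N4 is the terminal atom of the chain and carries nothing further.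

The other partner is the thioaldehyde `C[CH:5]=[S:9]`. C5 carries one hydrogen and a methyl group and is double-bonded to S9, and S9 carries nothing further. Note the pairing of the ends: the carbon with the acetyl group goes to sulfur, and the terminal nitrogen goes to the carbon with the methyl group.

The product is `CC(=O)[C@H:8]1[N:6]=[N:4][C@@H:5](C)[S:9]1`. All atoms of both partners end up in this one molecule, which contains a ring of five atoms. Going round it: C8, N6, N4, C5, S9, and back to C8. S9 stands between the two ring carbons. C8 now has four neighbours: hydrogen, the acetyl carbon, N6 and S9. C5 also has four: hydrogen, the methyl carbon, N4 and S9. Both are drawn as stereocentres. N6-N4 is drawn as a double bond on both sides of the arrow, and the two formal charges are gone from the product as drawn.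

At the saddle point the reacting atoms C8, N6, N4, C5 and S9 form a ring of five atoms, and the carbonyl of the acetyl group there is s-cis to the C8-N6 bond.

At B3LYP-D3(BJ)/def2-SVP in the gas phase: electronic energies, counted from the complex of the two partners; a bond's progress is the share made of its change in Wiberg bond order between the path's two ends. 12.1 kcal/mol up to the saddle point, -15.2 kcal/mol from end to end of the path. At the saddle point C8-S9 measures 2.44 Å (bond order 0.34) and N4-C5 measures 2.12 Å (bond order 0.38). On the mean the two forming bonds have come 37% of their way at the saddle point; the 49 steps of its class computed alike show a median of 31%, eight of ten between 27% and 37%: this step lies at the upper edge of that span, within a point of its end. Cut in two at their median reaction energy, -23.1 kcal/mol, these steps part so: the more downhill half has its saddle points at a median of 28%, the other half at 36%: in this class the bonds have come less far at the saddle points of the more downhill steps; this step is of the less downhill half. Taken class by class, 154 classes computed alike: the classes' saddle points lie at a median of 26% in the third with the most downhill median reaction energies (-108.0 kcal/mol to -35.0 kcal/mol), 39% in the middle third, 51% in the third at the uphill end (-10.0 kcal/mol to +38.3 kcal/mol); this step's class, at -23.1 kcal/mol, belongs to the middle third; for related steps textbooks know this direction, the more downhill the earlier the saddle point, as the Hammond postulate. In this step's class the bonds have come within 6 points of the class's median in eight of ten or more of the steps: so much to allow for on a next step of the class; less far the more downhill that next step is.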